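In `CC(C)[C:4]1=[CH:8][C@@H:7]2[CH2:10][CH2:3][C@H:2]1[C:6](C#N)=[C:11]2C#N>>CC(C)[c:4]1[cH:8][cH:7][c:11](C#N)[c:6](C#N)[cH:2]1.[CH2:10]=[CH2:3]` a cyano group sits on C6, a second cyano group on C11, and an isopropyl group on C4. The step drawn here, read from left to right, is a retro-Diels-Alder loss of an alkene from a bicyclooctadiene to an arene.

What does the reactant look like? In `CC(C)[C:4]1=[CH:8][C@@H:7]2[CH2:10][CH2:3][C@H:2]1[C:6](C#N)=[C:11]2C#N`, C2 and C7 are the two bridgehead carbons, each bearing one hydrogen, and three bridges link them. One bridge runs through C4 and C8, joined by a double bond: C4 carries the isopropyl group and C8 one hydrogen. A second runs through C6 and C11, also joined by a double bond, each of these carbons with its cyano group. The third runs through the two methylene carbons C3 and C10, joined by a single bond, with C3 attached to C2 and C10 attached to C7.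

Which bonds are lost? Two bonds break: C7-C10 and C2-C3. These are the two bonds that tie the methylene bridge to the bridgeheads. No new bond joins atoms that are apart in the reactant.

What becomes of the methylene bridge? C3-C10 rises to a double bond, and the two carbons leave as ethene, `C=C`.

What becomes of the other six carbons? C2, C4, C8, C7, C11 and C6 already form a six-membered ring in the reactant, with C7-C8, C7-C11, C4-C2 and C2-C6 drawn single and C8-C4 and C6-C11 drawn double. In `CC(C)[c:4]1[cH:8][cH:7][c:11](C#N)[c:6](C#N)[cH:2]1` this ring is an arene, and C2 and C7 are ring carbons that each bear one hydrogen.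

Electronic energies in the gas phase, barriers from the reactant at its lowest located minimum; both levels on geometries from B3LYP-D3(BJ)/def2-SVP. At M06-2X/def2-TZVP this step's barrier is 34.4 kcal/mol, at ωB97M-V/def2-TZVP 37.4 kcal/mol: a move by +3.0 kcal/mol. The class's own record, 112 steps computed alike: a median move of +3.2 kcal/mol, eight of ten from +2.9 kcal/mol to +3.5 kcal/mol: this step lies inside that span. In eight of ten or more of these steps the class's median, added to the barrier at M06-2X/def2-TZVP, gave the barrier at ωB97M-V/def2-TZVP to within 0.3 kcal/mol: on a next step of the class computed alike allow for that much. For this step the sum is 37.6 kcal/mol and the barrier at ωB97M-V/def2-TZVP 37.4 kcal/mol: 0.2 kcal/mol apart, within the allowance; taken as it is, the barrier at M06-2X/def2-TZVP misses that at ωB97M-V/def2-TZVP by 3.0 kcal/mol; this step is itself among the 112 steps counted.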